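`[CH2:9]=[NH+:7][CH2-:5].C[C:6]#[C:1]c1c(F)c(F)c(F)c(F)c1F`

Both reactions start from the same three-atom partner, `[CH2:9]=[NH+:7][CH2-:5]`, in which N7 stands between the two carbon ends C5 and C9. This partner adds across an alkyne that has a methyl group on C6 in both members. The one change is the group on C1. In `C[C:6]#[C:1]c1c(F)c(F)c(F)c(F)c1F` a pentafluorophenyl ring is bonded directly to that atom, and in `CC(=O)OC[C:1]#[C:6]C` an acetoxymethyl group stands there, with a methylene between C1 and the ester oxygen. The reactions as drawn are `[CH2:9]=[NH+:7][CH2-:5].C[C:6]#[C:1]c1c(F)c(F)c(F)c(F)c1F>>C[C:6]1=[C:1](c2c(F)c(F)c(F)c(F)c2F)[CH2:5][NH:7][CH2:9]1` for the pentafluorophenyl member and `[CH2:9]=[NH+:7][CH2-:5].CC(=O)OC[C:1]#[C:6]C>>CC(=O)OC[C:1]1=[C:6](C)[CH2:9][NH:7][CH2:5]1` for the acetoxymethyl member. In each drawing C5-C1 and C9-C6 form, and a ring of five atoms closes. The varied group therefore sits on an atom that takes up a new bond.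

From the structures alone, the forecaster reasoned that the three-atom partner would act chiefly by donating electrons into the empty orbital of the alkyne. It reasoned that the barrier would depend on how low that orbital would lie. The ester was thought to act only weakly, because the methylene would insulate it from the triple bond. The forecaster expected the directly bonded pentafluorophenyl ring to lower the accepting orbital and to take up negative charge at C1. The forecaster concluded that the pentafluorophenyl alkyne would have the lower barrier, and it judged how wide the gap would be.

The setting, unless another is named: electronic energy, ωB97M-V/def2-TZVP//B3LYP-D3(BJ)/def2-SVP, the gas phase, with a barrier measured from the complex of the two partners. The blind forecast that the pentafluorophenyl member would have the lower barrier holds: the barrier in electronic energy above the complex of the two partners at ωB97M-V/def2-TZVP//B3LYP-D3(BJ)/def2-SVP in the gas phase for the acetoxymethyl member, 10.0 kcal/mol, is higher than that for the pentafluorophenyl member, 4.3 kcal/mol. On the size of the separation, the blind forecast of 3.0 kcal/mol for the gap by which the pentafluorophenyl member would lie below the other, both barriers taken in electronic energy above the complex of the two partners at ωB97M-V/def2-TZVP//B3LYP-D3(BJ)/def2-SVP in the gas phase, came out 2.7 kcal/mol too small. Set side by side, the barrier in electronic energy above the complex of the two partners at ωB97M-V/def2-TZVP//B3LYP-D3(BJ)/def2-SVP in the gas phase of the acetoxymethyl member lies 5.7 kcal/mol above that of the pentafluorophenyl member.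

The transition states come next. By bond order is meant the Wiberg bond order in the IAO basis, by charge the IAO charge, at B3LYP-D3(BJ)/def2-SVP. The transition state is early in both members. The varied group stands on C1. The bond to ask about is therefore C5-C1, and with it C9-C6 at the carbon that bears the methyl group. The two members are about the same in the mean share of their change in bond order that the two forming bonds have made, the charge on C9 and the charge on C1, all at the transition state. Bond by bond, at the transition state of the acetoxymethyl member, C9-C6 and C5-C1 are about equally far along. For the evenness of the change across the two bonds, the synchronicity at the transition state of the acetoxymethyl member, 0.95, is larger than that at the transition state of the pentafluorophenyl member, 0.79.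

The charges on the alkyne carbon with the methyl group and on the partner's carbon end can then be compared. At the methyl-bearing carbon, the charge on C6 at the transition state of the acetoxymethyl member, -0.06 e, is more negative than that at the transition state of the pentafluorophenyl member, -0.02 e. The carbon end that meets C1 carries a charge of -0.29 e on C5 at the transition state of the pentafluorophenyl member, beside a charge of -0.31 e on C5 at the transition state of the acetoxymethyl member.

At the close of the step, with the ring formed, the reaction energy in electronic energy between the minima at the two ends of the path at ωB97M-V/def2-TZVP//B3LYP-D3(BJ)/def2-SVP in the gas phase for the pentafluorophenyl member, -83.1 kcal/mol, is lower than that for the acetoxymethyl member, -78.1 kcal/mol. A second pair of barriers remains for the reader to set beside the ones above. One is a barrier of 3.1 kcal/mol in electronic energy above the complex of the two partners at B3LYP-D3(BJ)/def2-SVP in the gas phase for the pentafluorophenyl member. The other is a barrier of 11.4 kcal/mol in electronic energy above the complex of the two partners at B3LYP-D3(BJ)/def2-SVP in the gas phase for the acetoxymethyl member.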